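In `CC(=O)O/[CH:7]=[CH:4]/[CH2:1][SiH:5](C)C>>CC(=O)O[C@H:7]([CH:4]=[CH2:1])[SiH:5](C)C`, the left side has C7 bearing the acetoxy group through its ester oxygen, and C1, a methylene carbon, bearing the silyl group, in which Si5 has one hydrogen and two methyl groups. As drawn, from left to right, this step is a 1,3-silyl shift of an allylsilane. The reactant `CC(=O)O/[CH:7]=[CH:4]/[CH2:1][SiH:5](C)C` is an enol acetate: C4 and C7 are joined by a double bond, each of these carbons has one hydrogen, and the acetoxy group on C7 and the methylene carbon C1 on C4 are drawn trans across that bond. In the product `[CH2:1]=[CH:4][C@@H:7](OC(C)=O)[SiH:5](C)C`, C7 is a saturated carbon with four different substituents: hydrogen, the acetoxy oxygen, Si5 and C4. C7 is a stereocentre, drawn with one defined configuration. On the product side Si5-C7 is a new bond, and Si5-C1 is gone: Si5 passes from C1 to C7. C1-C4 rises to a double bond, and C4-C7 drops to a single bond. C1 is now the methylene end of a vinyl group, which is attached through C4 to C7. All energies are electronic energies in the gas phase; a reaction energy is the difference between the reactant and the product, each at its lowest located minimum; one set of geometries, optimised at B3LYP-D3(BJ)/def2-SVP, serves both levels. At B3LYP/def2-SVP this step's reaction energy is 6.6 kcal/mol; at B3LYP-D3(BJ)/def2-SVP it is 4.7 kcal/mol, a shift of -1.9 kcal/mol. In this class, with 227 steps counted, shifts run from -2.8 kcal/mol to -0.7 kcal/mol in eight cases of ten, with a median of -2.0 kcal/mol; this step is among those counted and lies inside that span. For a further step in this class, the reaction energy at B3LYP-D3(BJ)/def2-SVP is estimated as the one at B3LYP/def2-SVP less 2.0 kcal/mol, give or take 1.3 kcal/mol, as far as that span reaches from the median; that margin is on the change of level alone. For this step the rule yields 6.6 kcal/mol less 2.0 kcal/mol, that is 4.6 kcal/mol; at B3LYP-D3(BJ)/def2-SVP the calculation gives 4.7 kcal/mol; the two values lie 0.1 kcal/mol apart, inside the margin.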